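`CC[C:1]#[N+:9][CH2-:2].COC(=O)O[CH:4]=[CH2:7]>>CC[C:1]1=[N:9][CH2:2][C@@H:4](OC(=O)OC)[CH2:7]1`

`[CH:1]#[N+:9][CH2-:2].COC(=O)O[CH:4]=[CH2:7]>>COC(=O)O[C@H:4]1[CH2:2][N:9]=[CH:1][CH2:7]1`

One class holds both reactions shown: taken from left to right as drawn, either one is a 1,3-dipolar cycloaddition of a nitrile ylide to an alkene.

The two reactions differ at one position: C1 bears an ethyl group in the ethyl member and a hydrogen atom in the hydrogen member. In both members the left-hand side holds two separate molecules, the nitrile ylide and the alkene, in which C4 carries the methyl carbonate group through oxygen and C7 is the terminal methylene carbon. In the ylide, C1 is triply bonded to N9, which carries the positive formal charge, and N9 is singly bonded to C2, the methylene carbon with the negative formal charge. The right-hand side of each member is one neutral molecule. It contains a five-membered ring of four carbons and one nitrogen. In both members C1-C7 forms and C2-C4 forms, two new bonds. C7-C4 drops to a single bond. The triple bond from carbon to nitrogen in the ylide appears in the ring as a double bond, and no link between two atoms is lost. The varied group stands directly on C1, an atom of the new bond C1-C7, on both sides of the reaction: on the right-hand side, C1 is the ring carbon joined to C7 and double-bonded to N9.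

Neither the kind of energy nor the medium changes: each number is an electronic reaction energy in the gas phase; the structures of reactants and products were optimised once, at B3LYP-D3(BJ)/def2-SVP, and both levels use them; a reaction energy is, for both members, the difference between the separate, relaxed molecules of the two sides, left-hand side subtracted from right-hand side; two reaction energies within 1.0 kcal/mol of each other are too close to call; otherwise the more negative one is named as the lower.

The reaction energies at B3LYP-D3(BJ)/def2-SVP are -73.3 kcal/mol (the ethyl member) and -71.3 kcal/mol (the hydrogen member): a difference of 2.0 kcal/mol, and the ethyl member lies lower.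

The ethyl member's reaction energy at ωB97M-V/def2-TZVP amounts to -80.5 kcal/mol, the hydrogen member's to -78.2 kcal/mol: a difference of 2.3 kcal/mol, and the ethyl member lies lower.

Subtracting the ethyl member's reaction energy from the hydrogen member's gives the energy of a formal exchange: the hydrogen member's reaction forwards, the ethyl member's backwards.

On going from B3LYP-D3(BJ)/def2-SVP to ωB97M-V/def2-TZVP the reaction energy of the ethyl member shifts by -7.2 kcal/mol, the one of the hydrogen member by -6.9 kcal/mol; the difference was +2.0 kcal/mol and becomes +2.3 kcal/mol: a change of 0.3 kcal/mol.

Within the class (328 counted pairs from 315 reactions), the median shift of a reaction energy is 6.4 kcal/mol in size, the median change of a difference 0.5 kcal/mol; eight in ten differences change by 1.1 kcal/mol or less; of 225 pairs with a lower member at B3LYP-D3(BJ)/def2-SVP, that member is still the lower at ωB97M-V/def2-TZVP in 201, the other one in none, and the call is too close in 24; this pair was itself counted for the class.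

On a further pair from this class, the difference at B3LYP-D3(BJ)/def2-SVP serves as the estimate at ωB97M-V/def2-TZVP, to within 1.1 kcal/mol eight times out of ten; the ranking is kept in 201 of 225 ranked pairs; single reaction energies are shifted at least twice as much, 6.4 kcal/mol against 0.5 kcal/mol in the median; what is measured is the change of level, not the error of either level.

For this pair the rule is off by 0.3 kcal/mol, a miss within the 1.1 kcal/mol that covers eight pairs in ten; at B3LYP-D3(BJ)/def2-SVP as at ωB97M-V/def2-TZVP, the lower reaction energy belongs to the ethyl member.

How often such an estimate holds was counted on some computed cases of the class; for further cases it may hold less often.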